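`CC/[CH:3]=[N+:9](/C)[CH2-:1].CO/[CH:8]=[CH:5]/C`

The question is what happens to the barrier of this cycloaddition when the group on C8 changes from methoxy to hydroxymethyl.

The methoxy member is drawn `CC/[CH:3]=[N+:9](/C)[CH2-:1].CO/[CH:8]=[CH:5]/C>>CC[C@@H:3]1[N:9](C)[CH2:1][C@@H:5](C)[C@@H:8]1OC`, and the hydroxymethyl member `CC/[CH:3]=[N+:9](/C)[CH2-:1].C/[CH:5]=[CH:8]/CO>>CC[C@@H:3]1[N:9](C)[CH2:1][C@@H:5](C)[C@@H:8]1CO`. The ylide has a bare methylene end at C1, a methyl group on N9 and an ethyl group on C3. The alkene has a methyl group on C5 and the varied group on C8. The bonds C3-C8 and C1-C5 form, and a ring of five atoms closes. The change sits on an atom that gains a bond. In the methoxy member an oxygen is joined directly to C8, and in the hydroxymethyl member a methylene carbon stands between C8 and the oxygen.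

From these structures the forecaster reasoned that the ylide would need an alkene with a low-lying empty orbital. The forecaster thought that neither alkene would offer one. The forecaster argued that the methoxy oxygen would push density into the double bond and raise that empty orbital. The hydroxymethyl alkene should behave like a plain dialkyl olefin with a milder mismatch. The forecaster pictured a contact of the hydroxyl proton with the ylide carbon that would stabilize the transition state. The forecaster expected the hydroxymethyl member to have the lower barrier and guessed a size for the gap.

What follows is electronic energy at ωB97M-V/def2-TZVP on geometries from B3LYP-D3(BJ)/def2-SVP in the gas phase, with each barrier counted from the separated molecules, wherever nothing else is named. The members are compared by their endo transition states, and the exo ones are left out. Endo and exo go by the alkene's methyl group here, and not by the group that is varied. On the order of the two members, the blind forecast that the hydroxymethyl member would have the lower barrier holds: the barrier in electronic energy above the separated molecules at ωB97M-V/def2-TZVP//B3LYP-D3(BJ)/def2-SVP in the gas phase for the methoxy member, 8.0 kcal/mol, is higher than that for the hydroxymethyl member, 3.8 kcal/mol. The blind forecast of 3.0 kcal/mol for the gap by which the hydroxymethyl member would lie below the other, both barriers taken in electronic energy above the separated molecules at ωB97M-V/def2-TZVP//B3LYP-D3(BJ)/def2-SVP in the gas phase, came out 1.2 kcal/mol too small, which counts as a hit. Between the two members, the barrier in electronic energy above the separated molecules at ωB97M-V/def2-TZVP//B3LYP-D3(BJ)/def2-SVP in the gas phase of the methoxy member lies 4.2 kcal/mol above that of the hydroxymethyl member.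

Now the transition states. By bond order is meant the Wiberg bond order in the IAO basis, at B3LYP-D3(BJ)/def2-SVP. For the pair, the transition state is early in both members. The group stands on C8. The bond to ask about next is C3-C8, then C1-C5. The two members are about the same in the mean share of their change in bond order that the two forming bonds have made, the share of its change in bond order that C3-C8 has made, the share of its change in bond order that C1-C5 has made and the synchronicity, all at the transition state. Taking these two bonds within one member, at the transition state of the hydroxymethyl member, C1-C5 and C3-C8 are about equally far along.

The step ends in the ring product. There the hydroxymethyl member shows a reaction energy of -68.7 kcal/mol in electronic energy between the separate, relaxed molecules of the two sides at ωB97M-V/def2-TZVP//B3LYP-D3(BJ)/def2-SVP in the gas phase for the hydroxymethyl member. The methoxy member comes to a reaction energy of -67.7 kcal/mol in electronic energy between the separate, relaxed molecules of the two sides at ωB97M-V/def2-TZVP//B3LYP-D3(BJ)/def2-SVP in the gas phase for the methoxy member.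

Finally, the barrier in electronic energy above the separated molecules at B3LYP-D3(BJ)/def2-SVP in the gas phase for the methoxy member, 3.5 kcal/mol, is higher than that for the hydroxymethyl member, 0.6 kcal/mol.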